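`CC(C)C[C@@H:8]([O:3][CH:4]=[CH2:7])[CH:5]=[CH2:9]`

A: Start with the ring of atoms in which the bonds change: O3, C4, C7, C9, C5, C8. In `CC(C)C[C@@H:8]([O:3][CH:4]=[CH2:7])[CH:5]=[CH2:9]` these six atoms form an open chain. O3 joins the vinyl group at C4 to the carbon C8, and C8 carries the second vinyl group, C5 and C9, beside the isobutyl group.

B: Which bonds change, then?

A: C7-C9 forms between the two methylene ends, and O3-C8 breaks. C4-O3 rises to a double bond, as does C8-C5. C7-C4 drops to a single bond, and so does C5-C9. The product is the aldehyde `CC(C)C/[CH:8]=[CH:5]/[CH2:9][CH2:7][CH:4]=[O:3]`.

B: And the shape at the saddle point?

A: There the reacting atoms form a ring of six atoms, and its shape is a boat. The geometries were found at B3LYP-D3(BJ)/def2-SVP in the gas phase.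

B: One bond made, one broken, four changed in order. How high is the barrier, and how does its value depend on the level at which the energy is taken? What does the reaction energy come to at each level?

A: The convention comes before any value: barriers are counted from the reactant at its lowest located minimum; unless something else is named they are given in electronic energy, in the gas phase, at B3LYP-D3(BJ)/def2-SVP. With the saddle point and the minima on both sides kept as optimised, on the geometries optimised at B3LYP-D3(BJ)/def2-SVP, the saddle point's and those of the minima on both sides, the barrier in electronic energy above the reactant at its lowest located minimum in the gas phase comes to 29.5 kcal/mol at B3LYP-D3(BJ)/def2-SVP, 37.5 kcal/mol at M06-2X/def2-TZVP and 32.8 kcal/mol at PBE0-D3(BJ)/def2-SVP.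

B: Now the reaction energies, level by level.

A: At the geometry's own level the aldehyde comes with a -18.0 kcal/mol reaction energy in electronic energy between the separate, relaxed molecules of the two sides at B3LYP-D3(BJ)/def2-SVP in the gas phase. The single points on the same minima yield a -15.2 kcal/mol reaction energy in electronic energy between the separate, relaxed molecules of the two sides at M06-2X/def2-TZVP//B3LYP-D3(BJ)/def2-SVP in the gas phase. The third level has a -19.5 kcal/mol reaction energy in electronic energy between the separate, relaxed molecules of the two sides at PBE0-D3(BJ)/def2-SVP//B3LYP-D3(BJ)/def2-SVP in the gas phase.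

B: Back to the barrier. What are the shifts against the geometry's own level, in the same order of levels?

A: For this saddle point, going from B3LYP-D3(BJ)/def2-SVP to M06-2X/def2-TZVP//B3LYP-D3(BJ)/def2-SVP, in electronic energy in the gas phase, raises the barrier, counted from the reactant at its lowest located minimum, by 8.0 kcal/mol.

B: And the remaining level?

A: Here, going from B3LYP-D3(BJ)/def2-SVP to PBE0-D3(BJ)/def2-SVP//B3LYP-D3(BJ)/def2-SVP, in electronic energy in the gas phase, raises the barrier, counted from the reactant at its lowest located minimum, by 3.3 kcal/mol.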